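The step `[CH2:7]=[O+:3][O-:4].O=C1CCC[CH:8]=[C:9]1F>>O=C1CCC[C@@H:8]2[O:4][O:3][CH2:7][C@:9]12F` has to make two new bonds, C7-C9 and O4-C8. The step drawn here, read from left to right, is a 1,3-dipolar cycloaddition of a carbonyl oxide to an alkene. The carbonyl oxide `[CH2:7]=[O+:3][O-:4]` is a chain of three atoms: C7 is the methylene end, double-bonded to O3, which carries a formal positive charge, and O4 is the terminal oxygen, with a formal negative charge. The alkene `O=C1CCC[CH:8]=[C:9]1F` is a six-membered cyclic ketone whose ring double bond joins C8 to C9. C9 bears a fluorine atom and stands next to the ketone carbon, while C8 bears one hydrogen atom and C7 bears two. The product `O=C1CCC[C@@H:8]2[O:4][O:3][CH2:7][C@:9]12F` is a single molecule with two fused rings and carries no formal charges. C7-C9 joins the methylene end of the carbonyl oxide to the fluorine-bearing carbon, and O4-C8 joins the terminal oxygen to the other alkene carbon. A five-membered ring of C7, O3, O4, C8 and C9 closes, and it shares one edge with the six-membered ring. The drawing shows no bond that breaks outright: C7-O3 drops to a single bond, and C9-C8 drops to a single bond. C8 and C9 are stereocentres in the product, each drawn with a defined configuration. The two reaction energies told here are taken between the separate, relaxed molecules of the two sides, as the product side's energy less the reactant side's; in this class two molecules become one; the level is B3LYP-D3(BJ)/def2-SVP in the gas phase, for geometries and harmonic frequencies too. The correction of this step is +4.7 kcal/mol: its reaction energy is -62.5 kcal/mol in electronic energy and -57.8 kcal/mol with zero-point energy. Zero-point energy is what vibrations hold even at absolute zero; two molecules end as one, so free motion has turned into further vibrations, and the product side holds more zero-point energy. Class aside, over 22,029 computed steps in which two molecules become one, none larger than 28 non-hydrogen atoms, the middle one of the corrections is +4.5 kcal/mol; four in five stay between +3.4 kcal/mol and +5.6 kcal/mol; for a similar step of a class not counted here: add 4.5 kcal/mol to its electronic reaction energy; margin 1.1 kcal/mol. That margin comes from the classes counted, most of them cycloadditions, and holds less often outside them. In this class by itself 241 steps are counted: a median correction of +5.1 kcal/mol, with four in five from +4.5 kcal/mol to +5.5 kcal/mol; the step told here stands inside that range. For a further step of the class: add 5.1 kcal/mol to its electronic reaction energy to obtain the one with zero-point energy; margin 0.6 kcal/mol, as far as that range reaches from the median; a margin here is on the correction alone, not on the reaction energy's own accuracy. For this step the count of molecules alone leads to -58.0 kcal/mol, the calculation to -57.8 kcal/mol: a gap of 0.2 kcal/mol, inside the count's margin of 1.1 kcal/mol. By the class's median, -62.5 kcal/mol plus 5.1 kcal/mol, the estimate for this step is -57.4 kcal/mol: a gap of 0.4 kcal/mol to the computed -57.8 kcal/mol, inside the class's margin of 0.6 kcal/mol; the nearer estimate is the coarser one.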